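`COC(=O)[C:3]1=[C:7](OC(C)=O)[O:5][C:9](=[O:1])[C:6]1=[O:10]`

The bonds to break are O5-C9 and C9-C6, and you read them off the reaction as drawn: `COC(=O)[C:3]1=[C:7](OC(C)=O)[O:5][C:9](=[O:1])[C:6]1=[O:10]>>COC(=O)[C:3]([C:7](OC(C)=O)=[O:5])=[C:6]=[O:10].[C-:9]#[O+:1]`. As drawn, from left to right, this step is a loss of carbon monoxide from a furan-2,3-dione to an alpha-oxoketene.

What is the reactant, `COC(=O)[C:3]1=[C:7](OC(C)=O)[O:5][C:9](=[O:1])[C:6]1=[O:10]`? It is a ring of five atoms: C3, C7, O5, C9 and C6, in that order around the ring. C9 is a carbonyl carbon: it carries O1 and is bonded to the ring oxygen O5 on one side and to C6 on the other. C6 is a ketone carbon: it carries O10 and is bonded to C3. C3 and C7 share the carbon-carbon double bond of the ring. What hangs on that double bond? C3 bears the methyl ester group, and C7 bears the acetoxy group as well as its ring bond to O5.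

Now take C9. Both of its ring bonds break, O5-C9 and C9-C6, and the ring opens. C9-O1 rises to a triple bond, and these two atoms leave as carbon monoxide, `[C-]#[O+]`.

Which bonds have to be made? None joins atoms that were apart in the reactant: what is made here is bond order. In the remaining chain, O5-C7 rises to a double bond, C3-C7 drops to a single bond, and C6-C3 rises to a double bond. The open-chain product, `COC(=O)[C:3](=[C:6]=[O:10])[C:7](=[O:5])OC(C)=O`, has a new carbonyl group at C7, which keeps its acetoxy group, and a new ketene unit running from C3 through C6 to O10, with the methyl ester group on C3.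

Both barriers are electronic energies in the gas phase, counted from the reactant at its lowest located minimum, on geometries from B3LYP-D3(BJ)/def2-SVP. This step's barrier is 21.0 kcal/mol at M06-2X/def2-TZVP and 20.6 kcal/mol at ωB97M-V/def2-TZVP: it moves by -0.4 kcal/mol. Eight of ten of the 219 steps of its class computed alike show a move between -1.5 kcal/mol and -0.4 kcal/mol, with a median of -1.0 kcal/mol: this step lies at the upper edge of that span. Add the class's median to a barrier at M06-2X/def2-TZVP: in eight of ten or more of these steps the sum lay within 0.6 kcal/mol of the barrier at ωB97M-V/def2-TZVP; on a next step of the class allow for as much. On this step itself 21.0 kcal/mol with the median added gives 20.0 kcal/mol, 0.6 kcal/mol from the 20.6 kcal/mol at ωB97M-V/def2-TZVP: within that allowance.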